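Which groups sit at the reacting atoms of `N#Cc1ccc([C:3]2([C:2](=O)[N:5]=[N+:4]=[N-:8])CCC2)cc1>>N#Cc1ccc([C:3]2([N:5]=[C:2]=O)CCC2)cc1.[N:4]#[N:8]`? C3 is a member of a four-membered carbon ring, and it also bears a benzene ring with a cyano group in the para position. Its remaining bond joins it to C2, a carbonyl carbon. C2 is also bonded to N5, and N5, N4 and N8 form an azide chain with a formal plus charge on N4 and a formal minus charge on N8. The single molecule on the left is an acyl azide.

The step drawn here, read from left to right, is a Curtius rearrangement.

What stands on the right? There are two molecules. One is `N#Cc1ccc([C:3]2([N:5]=[C:2]=O)CCC2)cc1`, an isocyanate: C3 bears N5, and N5 is double-bonded to C2, which is double-bonded to the oxygen. The other is `[N:4]#[N:8]`, dinitrogen, made of N4 and N8 alone. Neither product carries a formal charge.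

Which bonds are new, and which are gone? C3-N5 forms, between two atoms that are not bonded on the left. C3-C2 breaks, and N5-N4 breaks. C2-N5 rises to a double bond, and N4-N8 rises to a triple bond.

What surrounds the reacting atoms on each side? On the left, all four neighbours of C3 are carbon atoms; on the right, three are carbon and the fourth is N5. N5 has two neighbours on each side: C2 and N4 on the left, C3 and C2 on the right. On the right, the neighbours of C2 are N5 and the oxygen.

Reaction energies are differences between the separate, relaxed molecules of the two sides; the geometries come from B3LYP-D3(BJ)/def2-SVP and stay the same at both levels; electronic energies in the gas phase are used throughout.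

This step's reaction energy reads -43.1 kcal/mol at B3LYP-D3(BJ)/def2-SVP and -52.9 kcal/mol at ωB97M-V/def2-TZVP; the shift is -9.8 kcal/mol.

Over 224 counted steps of this class, shifts run from -9.6 kcal/mol to -8.6 kcal/mol in eight cases of ten, with a median of -9.1 kcal/mol; among those counted, this step lies under that span.

Given a further step of the class, its reaction energy at B3LYP-D3(BJ)/def2-SVP less 9.1 kcal/mol stands for the one at ωB97M-V/def2-TZVP; the margin is 0.5 kcal/mol, that span's farthest reach from its median; the margin is on the shift between the two levels alone, not on how accurate either level is.

For this step the rule yields -43.1 kcal/mol less 9.1 kcal/mol, that is -52.2 kcal/mol; the value computed at ωB97M-V/def2-TZVP is -52.9 kcal/mol, a gap of 0.7 kcal/mol, outside the margin.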